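On seeing `CC(C)(C)O[C@:5](Oc1ccccc1)([N@H+:7]1C/C(=C\c2ccc(F)cc2)[C@H]2NC(=S)N[C@H](c3ccc(F)cc3)[C@H]2C1)[O-:10].[O:4]=[c:6]1[nH:1]cccc1>>O(C(C)(C)C)[C@:5]([OH:10])(Oc1ccccc1)[N:7]1C/C([C@H]2NC(N[C@H](c3ccc(F)cc3)[C@H]2C1)=S)=C\c1ccc(cc1)F.c1[n:1][c:6]([OH:4])ccc1`, the forecaster thought that a plus and a minus charge held across one carbon should be very costly.

Read the drawing with care. In the substrate, C5 carries a tert-butoxy group, a phenoxy group, the negatively charged oxygen O10 and the ring nitrogen N7. N7 bears H7 and the positive charge. That nitrogen belongs to a six-membered ring fused to a six-membered thiourea ring, and this frame carries two fluorophenyl groups. The pyridone holds H1 on N1, and O4 stands on C6. On the product side, O10 bears the former H1, N7 is a neutral nitrogen, and O4 bears the former H7 on a pyridine ring. Two bonds form, O10-H1 and H7-O4, and two break, N7-H7 and N1-H1.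

What happens here is a proton relay by way of 2-pyridone that turns a zwitterionic tetrahedral adduct into the neutral form.

The forecaster judged O10 to be a strong base and the proton on N7 to be unusually acidic. The forecaster pictured the pyridone as a shuttle for both protons, and it reasoned that little heavy-atom reorganisation would be needed. The forecaster reasoned that O10 should pull hard on H1, and that H1 should move first. It reasoned that the shift of H7 from N7 to O4 would then be the remaining event. That transfer was expected to be exothermic, so the saddle point should be early with respect to it. The forecaster expected only a moderate stretch in N7-H7 at that saddle point, and it expected a long H7-O4 contact there. The forecaster pictured the reactant side as a shallow minimum on a steep downhill surface. It reasoned that loss of zero-point energy in the moving protons would lower the free barrier further.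

Now for the calculation.

Behind coordinates and energies stands a neural network potential named OrbMol v2.

Numbers mean gas-phase free energy (low modes after Grimme, 298 K, 1 atm), measured from the path's first minimum, where nothing else is named; at the reactant end the molecules form one complex.

For the step as a whole, the computation shows a reaction energy of -1.2 kcal/mol, between the minima at either end, the products staying together as one complex. At this level, and between these complexes, the step is less steeply downhill than the forecaster pictured. The climb itself comes out as a barrier of 2.5 kcal/mol. The blind guess of 2.5 kcal/mol for the barrier was right to the printed digit. The path was traced from a single starting conformer.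

Next come the bonds that change. The bond orders are of Wiberg's kind, by GFN2-xTB. The reactant has N7-H7 of length 1.04 Å at the path's reactant end and N1-H1 measuring 1.05 Å at the start of the path. The products have O10-H1 measuring 0.99 Å at the path's product end and H7-O4 measuring 1.00 Å in the path's last minimum.

Take H1 in the transition structure. The optimised structure there has O10-H1 measuring 1.16 Å at the saddle and N1-H1 measuring 1.34 Å at the saddle point. The two bonds to H1 carry an O10-H1 bond order of 0.49 and an N1-H1 bond order of 0.37. Around C5 and in the pyridone ring, the same structure shows a C5-O10 bond order of 1.13, an N7-C5 bond order of 0.80 and an O4-C6 bond order of 1.38.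

Turn to H7. Its two bonds carry an H7-O4 bond order of 0.20 and an N7-H7 bond order of 0.69. On the oxygen side, the saddle point has H7-O4 at 1.48 Å at the saddle point. The guess of 1.35 Å for H7-O4 turned out 0.13 Å too short. H7-O4 at the saddle, 1.48 Å, is longer than O10-H1, 1.16 Å. On the nitrogen side, the saddle point has N7-H7 at 1.10 Å at the saddle point. The forecast of 1.20 Å for N7-H7 proved 0.10 Å too long. The potential imitates ωB97M-V with def2-TZVPD. A correction fitted to DFT on related steps lowered the energy of the saddle point by three tenths of a kcal/mol.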